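`C/[CH:9]=[CH:7]/[N:1]=[C:8]=N`

Four atoms, C9, C7, N1 and C8, make up the ring in which the bonds change at the saddle point of this step. The reactant `C/[CH:9]=[CH:7]/[N:1]=[C:8]=N` is an open chain: a methyl-bearing carbon C9 is doubly bonded to C7, C7 is singly bonded to N1, and N1 is doubly bonded to C8, which carries a second double bond to a terminal nitrogen with one hydrogen. The product `[H]/N=[C:8]1\[N:1]=[CH:7][CH:9]1C` is a four-membered cycle with the imine nitrogen left outside it. Reading one drawing against the other gives the changes. C9-C8 forms and joins the two ends of the chain. C7-C9 drops to a single bond. C7-N1 rises to a double bond. N1-C8 drops to a single bond. The methyl group stays on C9 and the outer nitrogen stays doubly bonded to C8 throughout.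

The saddle point and the minima on either side of it were optimised at B3LYP-D3(BJ)/def2-SVP in the gas phase; every other level discussed below is a single point on those structures. Two things are then open for this one case. By how much does the barrier differ when another level is applied to the same structures? And what part of it belongs to the dispersion term of the level that supplied the geometries?

A convention is needed for what comes next: energies are given in electronic energy at B3LYP-D3(BJ)/def2-SVP in the gas phase, unless something else is named, and a barrier is counted from the minimum at the reactant end of the path.

The dispersion term is taken up at the outset, and at B3LYP-D3(BJ)/def2-SVP, in electronic energy, the D3(BJ) dispersion term moves the barrier, counted from the minimum at the reactant end of the path, by 0.5 kcal/mol, which counts as about the same. Next in the sequence of levels comes a change of both functional and basis set: going from B3LYP-D3(BJ)/def2-SVP to M06-2X/def2-TZVP//B3LYP-D3(BJ)/def2-SVP, in electronic energy in the gas phase, lowers the barrier, counted from the minimum at the reactant end of the path, by 1.7 kcal/mol. For the remaining level, going from B3LYP-D3(BJ)/def2-SVP to ωB97M-V/def2-TZVP//B3LYP-D3(BJ)/def2-SVP, in electronic energy in the gas phase, lowers the barrier, counted from the minimum at the reactant end of the path, by 4.2 kcal/mol. What is shown by these statements concerns this saddle point and these levels only, and no ranking of the levels is offered.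

How high, then, is the barrier itself in each description? In the same sequence, with the saddle point and the minima on both sides kept as optimised at B3LYP-D3(BJ)/def2-SVP, the barrier in electronic energy above the minimum at the reactant end of the path in the gas phase comes to 45.4 kcal/mol at B3LYP-D3(BJ)/def2-SVP, 45.9 kcal/mol at B3LYP/def2-SVP, 43.8 kcal/mol at M06-2X/def2-TZVP and 41.2 kcal/mol at ωB97M-V/def2-TZVP.

The reaction energies form a separate matter, since they compare the open chain with the closed cycle. The geometry's own level yields a reaction energy of 14.7 kcal/mol in electronic energy between the minima at the two ends of the path at B3LYP-D3(BJ)/def2-SVP in the gas phase. With the dispersion term left out, the result is a reaction energy of 15.3 kcal/mol in electronic energy between the minima at the two ends of the path at B3LYP/def2-SVP//B3LYP-D3(BJ)/def2-SVP in the gas phase. The third level in the sequence returns a reaction energy of 11.4 kcal/mol in electronic energy between the minima at the two ends of the path at M06-2X/def2-TZVP//B3LYP-D3(BJ)/def2-SVP in the gas phase. The series closes with a reaction energy of 7.6 kcal/mol in electronic energy between the minima at the two ends of the path at ωB97M-V/def2-TZVP//B3LYP-D3(BJ)/def2-SVP in the gas phase.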